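We write the whole step on the board and read it from the trifluoromethyl end: `FC(F)(F)[C:2](c1ccc2c(c1)CNCC2)=[O:3].[IrH+:6]<-1<-2<-3<-45(<-[cH]6[cH-]1[cH]4[cH]2[cH]36)<-[NH2:1]CC[N:5]5S(=O)(=O)c1ccc(C)cc1>>FC(F)(F)[C@@H:2](c1ccc2c(c1)CNCC2)[OH:3].[Ir+:6]1<-2<-3<-4<-5(<-[cH-]6[cH]2[cH]3[cH]4[cH]65)[NH:1]CC[N:5]1S(=O)(=O)c1ccc(C)cc1`

That group sits on the carbonyl carbon C2, which carries the oxygen O3 and, on its other side, a benzene ring. A saturated six-membered ring is fused to that benzene ring, and it holds a secondary amine with no label.

The origin of the energies and geometries is OrbMol v2, which is a neural network potential.

We cross to the second molecule by way of its tolyl group, which leads through a sulfonyl group to the nitrogen N5. Two methylene carbons join N5 to the nitrogen N1, and both nitrogens sit on Ir6, closing a five-membered ring. N1 carries the hydrogen H1, and Ir6 carries the hydride H6. The ligands of Ir6 at the start include cyclopentadienyl and a tosylated ethylenediamine. An arrow in the drawing shows a ligand atom that lends electrons to the metal, and neighbouring carbons with arrows are held side-on as one unit. The charges drawn on the metal and on its ring cancel, and the complex is neutral. The two molecules form one complex at the start and at the end.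

What happens here is the reduction of a carbonyl group by an iridium hydride and the amine bound beside it.

In the drawing C2-H6 and O3-H1 form while Ir6-H6 and N1-H1 break. The drawn end holds a secondary alcohol with one configuration at C2, beside the iridium complex with its ring and its chelate still in place.

The drawing leaves us several questions. Does H6 reach carbon before H1 leaves nitrogen? How do the two partners lie against each other on the way through? Does the bond from C2 to O3 stretch as the hydrogens arrive? Do the nitrogens on the metal stay put? What does the passage cost, and where does it end in energy?

We follow the departing hydrogens first. Ir6-H6 runs from 1.60 Å in the reactant form to 1.94 Å at the transition state, and in the reactant form N1-H1 is 1.02 Å, at the transition state 1.09 Å. At the transition state the hydride lies nearer to carbon than to the metal but still bridges both, and the proton is on the move. At the transition state the angle Ir6-H6-C2 comes to 153°, while the angle N1-H1-O3 measures 164° at the saddle point. In the arrangement computed, the aromatic ring on C2 points away from the ring ligand of Ir6. The saddle-point length of O3-H1 is left out, as the method fixes it less well.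

Now we look at where the hydrogens land. C2-H6 moves from 1.23 Å in the transition state to 1.10 Å in the product form, and in the product form O3-H1 is 0.99 Å. O3-C2 goes from 1.21 Å through 1.30 Å at the transition state to 1.39 Å.

On the metal side we read both nitrogens together. In the reactant form Ir6-N1 is 2.14 Å, at the transition state 2.11 Å, in the product form 1.98 Å, and Ir6-N5 is 2.09 Å in the reactant form, 2.04 Å in the transition structure and 1.98 Å in the product form.

We turn to the energies.

OrbMol v2 approximates ωB97M-V/def2-TZVPD, and a small network taught at that level on like steps corrected its electronic energies.

The electronic energies contain no zero-point energy, while a hydrogen moves in this step.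

Barriers are counted from the starting form, in gas-phase electronic energy.

The passage costs a 14.9 kcal/mol barrier.

One arrangement and conformer of the partners was followed, and a lower one may exist.

End minus start is -0.8 kcal/mol, too little to call one the lower.

Only this step of the cycle was calculated.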